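Two drawings go up on the board, and we read them in order: `CC(O)[NH:8][C:2](=O)[CH:12]=O>>CC(O)[N:8]=[C:2]=O.O=[CH2:12]` and `N/[C:3](=N/O)[C:5](=[O:6])[NH2:4]>>[O+:6]#[C-:5].N[C:3](=NO)[NH2:4]`. We call them the first reaction and the second reaction. Each has one molecule on its left and two on its right, and none of these molecules has a ring.

Let us begin with the first reaction and walk along its reactant from one end. A methyl group sits on a carbon that also carries a hydroxyl group and one hydrogen. That carbon is bonded to N8, an amide nitrogen, and N8 carries H8. N8 is bonded in turn to C2, the amide carbon, with its doubly bonded oxygen. C2 is joined to C12, and C12 is the carbon of an aldehyde group, with one hydrogen and one doubly bonded oxygen of its own. Two carbonyl groups thus stand side by side, with the hydroxyl-bearing carbon on the other side of N8. Counting the bonds to hydrogen off the drawing, we get seven: three on the methyl group, one on the carbon next to it, one in the hydroxyl group, N8-H8, and the one that C12 has from the start.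

Now the changes. N8-H8 breaks and C2-C12 breaks. C12-H8 forms, carrying H8 across from N8 to C12. N8-C2 rises to a double bond. That makes two bonds that break, one that forms and one whose order goes up, all in the same step. At the transition state the reacting atoms H8, N8, C2 and C12 form a ring of four atoms.

On the right we find two molecules. C12 departs with its oxygen and its own hydrogen, and with H8 on it the fragment is formaldehyde. The other fragment keeps the methyl group, the hydroxyl group and their carbon untouched, and it ends in N8, C2 and the oxygen of C2 in a row, doubly bonded at both links: an isocyanate. The amide and the aldehyde group of the left side are gone, and a carbon with two hydrogens stands where the aldehyde carbon had one.

All barriers here stand at ωB97M-V/def2-TZVP on geometries from B3LYP-D3(BJ)/def2-SVP in the gas phase; each barrier is counted from the minimum at the reactant end of the path. Temperature 298.15 K; zero-point and thermal terms from a frequency calculation at B3LYP-D3(BJ)/def2-SVP. The barrier of the first reaction, kind by kind, in kcal/mol: 93.3 (electronic energy), 87.1 (with zero-point energy), 87.6 (enthalpy), 86.0 (free energy, harmonic, 1 atm), 86.3 (free energy, low modes after Grimme, 1 M).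

Now the second reaction, and again we walk along the reactant. Its hub is C3, which carries three things: an amino group, a doubly bonded nitrogen with a hydroxyl group on it, and C5. C5 is a carbonyl carbon, doubly bonded to O6 and singly bonded to N4, and N4 is an amide nitrogen with two hydrogens. The molecule is an amide whose carbonyl carbon sits directly on the carbon of an oxime. Counting the same way gives five bonds to hydrogen: two on the amino group at C3, two on N4 and one in the hydroxyl group.

C5-C3 breaks and C5-N4 breaks, and C5 is left with O6 alone. C3-N4 forms, carrying N4 and its hydrogens over from C5 to C3. C5-O6 is drawn double on the left and triple on the right, with a formal negative charge on C5 and a formal positive charge on O6. Here too we count two bonds that break, one that forms and one whose order goes up, in the same step. At the transition state three of the four named atoms, C3, C5 and N4, form a ring, and C5-O6, a bond that changes, lies outside it.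

On the right stand carbon monoxide, made of C5 and O6, and a hydroxyguanidine, in which C3 carries two amino groups and the doubly bonded nitrogen with its hydroxyl group. Every bond to hydrogen on the left is still there on the right.

From electronic energy to free energy, the second reaction's barrier in kcal/mol reads 89.1 (electronic energy), 86.0 (zero-point energy added), 86.0 (enthalpy), 86.2 (free energy, harmonic, 1 atm), 86.0 (free energy, low modes after Grimme, 1 M).

Back to the left-hand sides of the two drawings: a single molecule stands on each. A move of the standard state from 1 atm to 1 M changes neither free-energy barrier: one species goes in and one saddle point comes out in each reaction. Apart from the standard state, the last step moves the first reaction's barrier by +0.3 and the second's by -0.2 kcal/mol: the low modes' treatment after Grimme.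

Now we read across the two drawings for what they share and what they do not. Each reactant is an amide. Each reaction breaks one bond between two carbons, and each sends away one carbon with its oxygen. They part in what travels. In the drawing with the aldehyde group the travelling atom is a hydrogen, and it goes to the carbon that departs. In the drawing with the oxime the travelling group is an amide nitrogen with its hydrogens, and it goes away from the carbon that departs. The reactants differ in their atoms as well: four carbons, one nitrogen and three oxygens in one, two carbons, three nitrogens and two oxygens in the other. The rings at the two transition states differ too, with four atoms and every changing bond in one, three atoms and a changing bond outside in the other. The molecules on the right share nothing either: an isocyanate and formaldehyde in one drawing, carbon monoxide and a hydroxyguanidine in the other.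

Reading across the two drawings on the board, we note that one or more of the bonds that form or break in the first reaction end at a hydrogen atom, in the second reaction none does; both start from one molecule and end as more than one; the two are paired because their electronic barriers lie within 5.0 kcal/mol, their heavy atoms within three, they share no molecule and are not of one class. In electronic energy the first reaction's barrier is the higher by 4.2 kcal/mol; in free energy (low modes after Grimme, 1 M) the two lie within 1.0 kcal/mol of each other: the gap has closed to within that mark. Zero-point energy changes the first reaction's barrier less the second's by -3.1, the step to enthalpy by +0.5, the step to free energy by -1.8 and the last step by +0.5 kcal/mol: -3.9 kcal/mol in all, from +4.2 kcal/mol in electronic energy to +0.3 kcal/mol in free energy (low modes after Grimme, 1 M); a plus raises the first reaction's barrier against the second's. No other step moves the gap as far as zero-point energy does; in 81 of every 100 pairs of this kind (a hydrogen at the changing bonds in one reaction alone; both from one molecule to more than one) drawn as this one is, computed alike, in which one step leads at all, the same step leads. With zero-point energy the first reaction's barrier changes by -6.2 and the second reaction's by -3.1 kcal/mol: the lower step, by 3.1 kcal/mol, is the first reaction's.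

N8-H8 sits on the amide nitrogen of the reactant with the aldehyde group, between the hydroxyl-bearing carbon and C2, and it breaks. In the calculation, above 2,500 cm-1 the first reaction has seven modes in the reactant and six at the saddle point, the second five and five; in both the first count equals the number of bonds to hydrogen atoms; N8-H8, the one bond to hydrogen that breaks in the first reaction, stands beside one such mode that is missing at its saddle point; the second reaction has no bond to hydrogen that breaks and keeps every such mode. With the stretches of the bonds to hydrogen kept apart from everything else, of the two zero-point steps the modes above 2,500 cm-1 give -5.1 in the first reaction and -0.5 kcal/mol in the second, 4.6 kcal/mol apart, the lower in the first reaction; all other modes together give -1.1 in the first and -2.6 kcal/mol in the second. Back on our own pair, where a hydrogen travels between two heavy atoms in the drawing with the aldehyde group, as in 82 of 100 pairs of this kind, the reaction with a hydrogen among the atoms whose bonds form or break has the lower zero-point step; this share is counted over all pairs of the kind, and asks only which zero-point step is the lower. The modes above 2,500 cm-1 are the stretches of the bonds to hydrogen; in the first reaction the hydrogen whose bond breaks has no such stretch at the saddle point, and that stretch's zero-point energy comes off the barrier; of the 4.6 kcal/mol that the modes above 2,500 cm-1 put between the two zero-point steps, all other modes together take back 1.5 kcal/mol.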